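Which bonds go when this ring comes apart, and what stands on each side of the step?

Let us read the groups round the reacting atoms straight off the drawing: `C[C@@:6]1(c2ccc(Cl)cc2)[CH2:1][C:2](=O)[O:3]1>>C[C:6](c1ccc(Cl)cc1)=[O:3].O=[C:2]=[CH2:1]`.

As drawn, from left to right, this step is a [2+2] cycloreversion of a beta-lactone to a ketene and a carbonyl compound.

The reactant `C[C@@:6]1(c2ccc(Cl)cc2)[CH2:1][C:2](=O)[O:3]1` has a ring of four atoms, one oxygen and three carbons, and one of those carbons carries a carbonyl oxygen outside the ring. At C6 sit a methyl group and a para-chlorophenyl group, which make C6 a stereocentre as drawn. C1 is a methylene carbon. C2 is the carbonyl carbon of the ester group, and O3 is the ester's ring oxygen.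

Two bonds break: C1-C6 and O3-C2. They stand opposite each other in the ring. No pair of atoms that lies apart in the reactant is bonded on the product side. C6-O3 rises to a double bond, and C1-C2 rises to a double bond.

The first product, `C[C:6](=[O:3])c1ccc(Cl)cc1`, is a ketone, with C6 as its carbonyl carbon and O3 as its carbonyl oxygen. C6 is no stereocentre there. The second product, `[CH2:1]=[C:2]=O`, is ketene, with C1 as its methylene end and C2 as the carbon that bears the oxygen. The ring oxygen O3 ends up in the ketone, and the carbonyl oxygen on C2 ends up in ketene.

A reaction energy here is the product side's energy less the reactant side's, taken between the separate, relaxed molecules of the two sides; the geometries, the harmonic frequencies and the energies all come from one level, B3LYP-D3(BJ)/def2-SVP in the gas phase; throughout this class one molecule becomes two. This step's reaction energy is 25.1 kcal/mol in electronic energy and 20.2 kcal/mol with zero-point energy: a correction of -4.9 kcal/mol. Zero-point energy is what vibrations hold even at absolute zero; one molecule ends as two, so some vibrations have turned into free motion, and the product side holds less zero-point energy. Class aside, over 8,144 computed steps in which one molecule becomes two, none larger than 24 non-hydrogen atoms, -3.8 kcal/mol is the median correction, and from -5.0 kcal/mol to -2.4 kcal/mol lie four in five; a step of an unknown class can go by this: take 3.8 kcal/mol off its electronic reaction energy, give or take 1.4 kcal/mol. In this class by itself 167 steps are counted: a median correction of -5.1 kcal/mol, with four in five from -5.8 kcal/mol to -4.6 kcal/mol; this step's own correction lies inside that range. With the class known, take 5.1 kcal/mol off a further step's electronic reaction energy to get the one with zero-point energy, with a margin of 0.7 kcal/mol, that range's farthest reach from its median; a margin here is on the correction alone, not on the reaction energy's own accuracy. For this step the coarser estimate is 21.3 kcal/mol, the computed value 20.2 kcal/mol: 1.1 kcal/mol away, inside the coarser rule's margin of 1.4 kcal/mol. By the class's rule the estimate is 25.1 kcal/mol less 5.1 kcal/mol, or 20.0 kcal/mol: a gap of 0.2 kcal/mol to the computed 20.2 kcal/mol, inside that rule's margin of 0.7 kcal/mol; the nearer estimate is the class's.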